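`C[C:1](C)=[CH:2][CH2:8][O:4][S@:7](=O)C1CC1>>C[C:1](C)([CH:2]=[CH2:8])[S:7](=O)(C1CC1)=[O:4]`

`C[C:1](C)=[CH:2][CH2:8][O:4][S@@:7](=O)c1cccc([N+](=O)[O-])c1>>C[C:1](C)([CH:2]=[CH2:8])[S:7](=O)(c1cccc([N+](=O)[O-])c1)=[O:4]`

The two reactions drawn here belong to one class: read from left to right, each is a [2,3] rearrangement of an allyl sulfinate to an allyl sulfone.

One thing separates these two drawings: the group on S7. The cyclopropyl member has a three-membered carbon ring there, joined to S7 through one ring carbon. The 3-nitrophenyl member has a benzene ring there, joined to S7 through one ring carbon and bearing a nitro group; one ring carbon lies between the carbon on S7 and the carbon with the nitro group.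

The rest of each starting material is the same. S7 carries the varied group, a doubly bonded oxygen that plays no part in the bond changes, and O4. O4 leads to the methylene carbon C8, C8 is bonded to C2, and C2 is double-bonded to C1, which bears two methyl groups.

In both members, a new bond forms between C1 and S7, and the C8-O4 bond breaks. The C1-C2 bond drops to a single bond, while C2-C8 and O4-S7 each rise to a double bond. C1, C2, C8, O4 and S7 form a ring of five atoms at the transition state.

The varied group therefore sits directly on S7, an atom that takes on a new bond. In the 3-nitrophenyl member, the nitro group lies further off, out on the benzene ring.

Each product is a sulfone: S7 holds two doubly bonded oxygens, the varied group and C1, and C1 holds the two methyl groups and a vinyl group made of C2 and C8.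

The zero of both barriers is the reactant at its lowest located minimum; one set of geometries, from B3LYP-D3(BJ)/def2-SVP, serves both kinds of energy, and the harmonic frequencies come from there too; the numbers compared are barriers at B3LYP-D3(BJ)/def2-SVP in the gas phase; which barrier is the lower is said only for gaps over 1.0 kcal/mol; a zero-point-corrected energy holds the electronic energy and the zero-point energy of the harmonic vibrations.

The barriers in electronic energy are 32.1 kcal/mol for the cyclopropyl member and 35.9 kcal/mol for the 3-nitrophenyl member; the cyclopropyl member's is the lower by 3.8 kcal/mol.

In the zero-point-corrected energy the calculation gives 30.7 kcal/mol for the cyclopropyl member and 34.0 kcal/mol for the 3-nitrophenyl member; between the two lies a gap of 3.3 kcal/mol, the cyclopropyl member being the lower.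

Between electronic energy and the zero-point-corrected energy the two barriers move by -1.4 kcal/mol (the cyclopropyl member) and -1.9 kcal/mol (the 3-nitrophenyl member); the 3-nitrophenyl member's barrier less the cyclopropyl member's makes a gap of +3.8 kcal/mol before the change and of +3.3 kcal/mol after, a move of 0.5 kcal/mol.

Among 69 counted pairs that 54 reactions of the class form, the same change of the kind of energy moves a barrier by 1.1 kcal/mol in the median and a pair's gap by 0.2 kcal/mol, sizes without sign; eight of ten gaps move by 0.3 kcal/mol or less; of the 43 pairs with a called gap in electronic energy the order is the same in the zero-point-corrected energy for 41, the other way round for none and too close to call for 2; the class's count takes in this pair too.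

With a further pair of the class in view, the gap in electronic energy stands for the gap in the zero-point-corrected energy, give or take 0.3 kcal/mol in eight cases of ten; a single barrier is another matter: its median move, 1.1 kcal/mol, is at least twice the gap's, 0.2 kcal/mol; none of these numbers says how accurate the harmonic treatment is.

This pair's gap moves by 0.5 kcal/mol, beyond the allowance of 0.3 kcal/mol; the order of the two holds, with the cyclopropyl member the lower in electronic energy as in the zero-point-corrected energy.

How often such an estimate holds was counted on some computed cases of the class; for further cases it may hold less often.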